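Look at the two molecules as drawn, and leave energies aside for now. One partner is `[CH:8]#[N+:9][NH-:1]`. It is a chain of three atoms: C8 carries a hydrogen and is triply bonded to N9, N9 has the formal plus charge, and N1 carries a hydrogen and the formal minus charge. The other partner is `Brc1ccc(C[C:7]#[CH:2])cc1`. Its triple bond joins C2 and C7. C2 carries only a hydrogen, while C7 carries a methylene group, and that methylene group links C7 to a benzene ring with a bromine atom on it. So one alkyne carbon bears the substituent and the other does not, and the two ends of the chain are a carbon and a nitrogen.

What can these two do? Each end of the chain can bond to one alkyne carbon, and the five atoms C8, N9, N1, C7 and C2 then close a ring. You can pair the ends in two ways, and each pairing has a name. One path, substituted carbon at nitrogen, is drawn as `[CH:8]#[N+:9][NH-:1].Brc1ccc(C[C:7]#[CH:2])cc1>>Brc1ccc(C[c:7]2[nH:1][n:9][cH:8][cH:2]2)cc1`. On it C8-C2 forms and N1-C7 forms. Its product is `Brc1ccc(C[c:7]2[cH:2][cH:8][n:9][nH:1]2)cc1`, where the methylene group stands on the ring carbon bonded to N1. The rival path, substituted carbon at carbon, is drawn as `[CH:8]#[N+:9][NH-:1].Brc1ccc(C[C:7]#[CH:2])cc1>>Brc1ccc(C[c:7]2[cH:8][n:9][nH:1][cH:2]2)cc1`. On it C8-C7 forms and N1-C2 forms. Its product is `Brc1ccc(C[c:7]2[cH:8][n:9][nH:1][cH:2]2)cc1`, where the methylene group stands on the ring carbon bonded to C8.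

Which pairing would you bet on from the structures alone? The forecaster thought that C8 would be the electrophilic end of the chain and N1 the nucleophilic end. It reasoned that the bond from C8 would form ahead of the bond to N1. The forecaster reasoned that charge appearing on the alkyne at that stage would sit best on C7, next to the methylene group. It argued that this would need C8 to reach the terminal C2 and N1 to close onto C7. The forecaster expected that the substituted carbon at nitrogen path would have the lower barrier. It assumed that the mild polarising power of the substituent would limit the gap between the two barriers.

Now to energies. What follows is electronic energy at ωB97M-V/def2-TZVP on geometries from B3LYP-D3(BJ)/def2-SVP in the gas phase, with each barrier counted from the separated molecules, wherever nothing else is named. On the two barriers themselves: the blind forecast that the substituted carbon at nitrogen path would have the lower barrier holds: the barrier in electronic energy above the separated molecules at ωB97M-V/def2-TZVP//B3LYP-D3(BJ)/def2-SVP in the gas phase on the substituted carbon at carbon path, 8.7 kcal/mol, is higher than that on the substituted carbon at nitrogen path, 7.6 kcal/mol. How wide is the gap between them? The blind forecast of 2.0 kcal/mol for the gap by which the substituted carbon at nitrogen path would lie below the other, both barriers taken in electronic energy above the separated molecules at ωB97M-V/def2-TZVP//B3LYP-D3(BJ)/def2-SVP in the gas phase, came out 0.9 kcal/mol too large, which counts as a hit. In the calculation, the barrier in electronic energy above the separated molecules at ωB97M-V/def2-TZVP//B3LYP-D3(BJ)/def2-SVP in the gas phase of the substituted carbon at nitrogen path lies 1.1 kcal/mol below that of the substituted carbon at carbon path. The substituted carbon at nitrogen path is favoured over the substituted carbon at carbon path, of the paths computed.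

What do the two transition states look like? At each one the reacting atoms form a ring of five atoms. Before you read any progress of a bond, one convention: by bond order is meant the Wiberg bond order in the IAO basis, by charge the IAO charge, at B3LYP-D3(BJ)/def2-SVP. How far along the path do they stand? The transition state is early in both paths. Now compare the two forming bonds on each path. C8-C2 and N1-C7 are about equally far along at the transition state of the substituted carbon at nitrogen path, and C8-C7 and N1-C2 are about equally far along at the transition state of the substituted carbon at carbon path. Is there a single number for that balance? The synchronicity at the transition state of the substituted carbon at nitrogen path, 0.88, is smaller than that at the transition state of the substituted carbon at carbon path, 0.96. And the overall progress, with the two ends of the chain? The two paths are about the same in the mean share of their change in bond order that the two forming bonds have made, the charge on C8 and the charge on N1, all at the transition state.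

Now turn to the alkyne carbons at the same point. The substituted carbon at nitrogen path shows a charge of -0.24 e on C2 at the transition state of the substituted carbon at nitrogen path and a charge of -0.02 e on C7. The substituted carbon at carbon path shows a charge of -0.22 e on C2 at the transition state of the substituted carbon at carbon path and a charge of -0.06 e on C7.

And the two products? The reaction energy in electronic energy between the separate, relaxed molecules of the two sides at ωB97M-V/def2-TZVP//B3LYP-D3(BJ)/def2-SVP in the gas phase on the substituted carbon at nitrogen path, -112.1 kcal/mol, is lower than that on the substituted carbon at carbon path, -110.5 kcal/mol. Look once again at the same two saddle points, this time at the level of the geometries. The barrier in electronic energy above the separated molecules at B3LYP-D3(BJ)/def2-SVP in the gas phase on the substituted carbon at carbon path, 5.8 kcal/mol, is higher than that on the substituted carbon at nitrogen path, 4.2 kcal/mol.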